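Here is the drawing I start from: `[CH2:3]=[N+:9]=[N-:5].N#Cc1cccc([C:6]#[CH:8])c1>>N#Cc1cccc([C:6]2=[CH:8][N:5]=[N:9][CH2:3]2)c1`.

The forecaster thought at once that the cyano group should make the aryl ring electron-withdrawing. As drawn, from left to right, this step is a 1,3-dipolar cycloaddition of a diazo compound to an alkyne. Partner A is `[CH2:3]=[N+:9]=[N-:5]`, which bears C3, N5 and N9, and partner B is `[CH:8]#[C:6]c1cccc(C#N)c1`, which bears C6 and C8.

I read the drawing before anything else. C3 is the methylene end of partner A and is joined to N9. N5 is the terminal nitrogen. C6 carries the aryl group, and C8 carries the alkyne hydrogen. Two bonds form, C3-C6 and N5-C8, so a ring of five atoms closes. That ring holds C3, C6, C8, N5 and N9. C3-N9 drops to a single bond, and C6-C8 drops from a triple to a double bond. The atoms are settled, and I move on.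

Back to the forecaster. The forecaster reasoned that this aryl group would lower the empty orbital of the alkyne. It expected that to speed the reaction and ease the climb from the complex. The forecaster judged that C3-C6 should be the more developed contact at the transition state. It expected N5-C8 to trail and to be the longer of the two. It expected both distances to stay far from their final single-bond values. It expected the alkyne to be only beginning to bend and the ring formation to be exothermic. The forecaster concluded that the transition state should be early.

Now I go to the saddle point itself. The calculation locates it with a single imaginary frequency of 472i cm-1. I start with the carbon-carbon contact, where the optimised structure has a C3-C6 distance of 2.26 Å at the transition state. The forecast of 2.22 Å for C3-C6 was 0.04 Å too short, which counts as a hit. On the nitrogen side I find an N5-C8 distance of 2.28 Å. The forecast of 2.52 Å for N5-C8 was 0.24 Å too long. For scale, the ring at the end of the step has a C3-C6 distance of 1.50 Å at the product end of the path and an N5-C8 distance of 1.42 Å. Next I look at the motion of the imaginary mode. C3-C6 makes up 64% of the stretching of the two forming bonds in the imaginary mode, and N5-C8 makes up 36% of the stretching of the two forming bonds in the imaginary mode.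

How far have the bonds come? I fix the convention now: the charges are IAO charges and the bond orders are of Wiberg's kind, in the IAO basis, at B3LYP-D3(BJ)/def2-SVP. The new contacts stand at a C3-C6 bond order of 0.30 at the transition state and an N5-C8 bond order of 0.28. In the old multiple bonds the saddle point has a C3-N9 bond order of 1.33, a C6-C8 bond order of 2.52 and an N9-N5 bond order of 2.30. I convert the new contacts into progress. C3-C6 has covered 29% of the way to its product bond order, and N5-C8 has covered 24% of the way to its product bond order. On average the two forming bonds stand at 27% of their change in bond order. On the look of the transition state, the blind forecast that the transition state would be early holds: this is an early transition state. C3-C6 and N5-C8 are about equally far along at the transition state. Along the path the bonds change in one stage.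

Now the electrons. At the methylene end I pair a charge of -0.42 e on C3 at the reactant end of the path with a charge of -0.29 e on C3 at the transition state. At the terminal nitrogen I pair a charge of -0.15 e on N5 at the reactant end of the path with a charge of -0.08 e on N5 at the transition state. On the alkyne, the aryl-bearing carbon goes with a charge of -0.04 e on C6 at the reactant end of the path and a charge of -0.06 e on C6 at the transition state. Its neighbour goes with a charge of -0.20 e on C8 at the reactant end of the path and a charge of -0.23 e on C8 at the transition state. Counted over each whole molecule, partner A has given up 0.12 e of charge at the transition state, and partner B has taken up 0.12 e of charge at the transition state. The frontier orbitals come next. The gap from the HOMO of partner A to the LUMO of partner B at B3LYP-D3(BJ)/def2-SVP, 4.2 eV, is smaller than the gap from the HOMO of partner B to the LUMO of partner A at B3LYP-D3(BJ)/def2-SVP, 5.8 eV.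

Now I need energies. Barriers are counted from the complex of the two partners; unless something else is named they are given in electronic energy, in the gas phase, at ωB97M-V/def2-TZVP//B3LYP-D3(BJ)/def2-SVP. Each partner pays to reach its saddle-point shape. The electronic distortion energy of partner B at B3LYP-D3(BJ)/def2-SVP in the gas phase, 10.8 kcal/mol, is smaller than that of partner A, 17.1 kcal/mol. Then I bring the two distorted partners into contact. The 17.1 kcal/mol of electronic energy to distort partner A, the 10.8 kcal/mol of electronic energy to distort partner B and the electronic interaction energy of -13.9 kcal/mol between them add up to the barrier of 14.0 kcal/mol in electronic energy above the separated molecules at B3LYP-D3(BJ)/def2-SVP in the gas phase. Beside it I set a barrier in electronic energy above the complex of the two partners at B3LYP-D3(BJ)/def2-SVP in the gas phase that comes to 18.0 kcal/mol. Keep basis-set superposition in mind: with a double-zeta basis, partners that sit close use each other's basis functions, so the complex and the saddle point both come out a few kcal/mol too low relative to the separated molecules.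

I check the continuum media next. In one polar medium, going from the gas phase to the SMD (solvation model based on density) continuum model of acetonitrile at B3LYP-D3(BJ)/def2-SVP, in electronic energy, moves the barrier, counted from the separated molecules, by 0.1 kcal/mol, which counts as about the same. In a second medium, going from the gas phase to the SMD (solvation model based on density) continuum model of toluene at B3LYP-D3(BJ)/def2-SVP, in electronic energy, moves the barrier, counted from the separated molecules, by 0.1 kcal/mol, which counts as about the same. The whole ring closure comes with a -53.4 kcal/mol reaction energy in electronic energy between the minima at the two ends of the path at ωB97M-V/def2-TZVP//B3LYP-D3(BJ)/def2-SVP in the gas phase.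

One last barrier remains. The calculation arrives at a barrier in electronic energy above the complex of the two partners at ωB97M-V/def2-TZVP//B3LYP-D3(BJ)/def2-SVP in the gas phase that comes to 19.8 kcal/mol. The blind forecast of 13.0 kcal/mol for the barrier in electronic energy above the complex of the two partners at ωB97M-V/def2-TZVP//B3LYP-D3(BJ)/def2-SVP in the gas phase was 6.8 kcal/mol too low.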